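The bonds that have to be made and broken in `C[C@H:3]1[C:2](=O)[O:1][CH2:6][CH:9]=[C:5]1Cl>>C/[CH:3]=[C:5](\Cl)[CH:9]=[CH2:6].O=[C:2]=[O:1]` are six: C3-C2 and C6-O1 break, C3-C5, C9-C6 and O1-C2 each rise to a double bond, and C5-C9 drops to a single bond. As drawn, from left to right, this step is a retro-hetero-Diels-Alder loss of carbon dioxide from a 3,6-dihydro-2-pyranone to a diene. The reactant is a six-membered ring, read round as C3, C2, O1, C6, C9, C5. Its ester group runs through the ring: C2 carries the carbonyl oxygen and is joined to the ring oxygen O1, and O1 is joined in turn to the methylene carbon C6. C3, next to the carbonyl carbon, bears a methyl group and one hydrogen, and it is the one stereocentre of the ring, drawn with a defined configuration. C5 bears the chlorine and is joined to C3 on one side and by the ring's double bond to C9 on the other; C9 bears one hydrogen. The two bonds that break tie C2 and O1 to the rest of the ring, so the unit of C2, O1 and the carbonyl oxygen leaves the ring whole as carbon dioxide. The other four ring atoms stay joined as the open chain C3, C5, C9, C6, a diene with its double bonds at C3-C5 and C9-C6. The chlorine stays on C5, C3 keeps its methyl group and its hydrogen but is a stereocentre no longer, and C6 is now a terminal methylene. As drawn, the methyl group and the chlorine are cis across C3-C5. Neither product contains a ring. Counted from the reactant at its lowest located minimum: electronic energies, gas phase, geometries from B3LYP-D3(BJ)/def2-SVP throughout. From M06-2X/def2-TZVP to ωB97M-V/def2-TZVP this step's barrier goes from 44.5 kcal/mol to 43.3 kcal/mol: by -1.2 kcal/mol. Among the 476 steps of its class computed alike the median move is -1.4 kcal/mol; between -1.8 kcal/mol and -0.9 kcal/mol lie eight of ten: this step lies inside that span. What to allow for on a next step of this class computed alike: 0.5 kcal/mol around the barrier at M06-2X/def2-TZVP with the class's median added, as in eight of ten or more of these steps. Held against this step: the sum, 43.1 kcal/mol, lies 0.2 kcal/mol from the barrier at ωB97M-V/def2-TZVP, 43.3 kcal/mol: inside the allowance.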